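`C[C:9](/[CH:8]=[C:3](/c1cc(F)cc(F)c1)[CH:4]=[CH2:7])=[C:6]=O`

The bond to be made is C6-C7, and no bond has to break outright: `C[C:9](/[CH:8]=[C:3](/c1cc(F)cc(F)c1)[CH:4]=[CH2:7])=[C:6]=O>>C[C:9]1=[CH:8][C:3](c2cc(F)cc(F)c2)=[CH:4][CH2:7][C:6]1=O`. C6 is the central carbon of the ketene, still carrying its oxygen, and C7 is the methylene end of the vinyl group on C3. Around the new bond, the drawn structures redistribute the other links. C9-C8 rises to a double bond, and C3-C4 rises to a double bond. C6-C9 drops to a single bond, C8-C3 drops to a single bond, and C4-C7 drops to a single bond. The difluorophenyl ring on C3 and the methyl group on C9 are carried along, and the product holds a six-membered ring.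

The step drawn here, read from left to right, is a six-electron ring closure of a dienylketene to a cyclohexa-2,4-dienone.

How high is the barrier of this step? Unless something else is named, an energy here is an electronic energy at ωB97M-V/def2-TZVP on geometries from B3LYP-D3(BJ)/def2-SVP in the gas phase, and a barrier is counted from the minimum at the reactant end of the path. The calculation finds a barrier in electronic energy above the minimum at the reactant end of the path at ωB97M-V/def2-TZVP//B3LYP-D3(BJ)/def2-SVP in the gas phase that comes to 10.1 kcal/mol.

What becomes of that number when the bare electronic energy gives way to other kinds of energy? Adding the zero-point energy leads to a barrier in electronic energy with zero-point energy above the minimum at the reactant end of the path at ωB97M-V/def2-TZVP//B3LYP-D3(BJ)/def2-SVP in the gas phase that comes to 9.8 kcal/mol. Enthalpy brings a barrier in enthalpy above the minimum at the reactant end of the path at ωB97M-V/def2-TZVP//B3LYP-D3(BJ)/def2-SVP in the gas phase that comes to 9.1 kcal/mol. The next kind is free energy, where the step has a barrier in free energy (harmonic, 1 atm) above the minimum at the reactant end of the path at ωB97M-V/def2-TZVP//B3LYP-D3(BJ)/def2-SVP in the gas phase that comes to 10.9 kcal/mol. Treating the low modes separately gives a barrier in free energy (low modes after Grimme, 1 atm) above the minimum at the reactant end of the path at ωB97M-V/def2-TZVP//B3LYP-D3(BJ)/def2-SVP in the gas phase that comes to 10.6 kcal/mol.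

One choice remains within free energy. The standard state of a dissolved species is the reference concentration at which its free energy is quoted. Quoted that way, the step has a barrier in free energy (harmonic, 1 M) above the minimum at the reactant end of the path at ωB97M-V/def2-TZVP//B3LYP-D3(BJ)/def2-SVP in the gas phase that comes to 10.9 kcal/mol. With the low modes treated separately as well, it has a barrier in free energy (low modes after Grimme, 1 M) above the minimum at the reactant end of the path at ωB97M-V/def2-TZVP//B3LYP-D3(BJ)/def2-SVP in the gas phase that comes to 10.6 kcal/mol.

What does the choice of functional and basis set do to the barrier? On the geometries optimised at B3LYP-D3(BJ)/def2-SVP, the saddle point's and those of the minima on both sides, the barrier in electronic energy above the minimum at the reactant end of the path in the gas phase comes to 6.4 kcal/mol at B3LYP-D3(BJ)/def2-SVP, 6.7 kcal/mol at B3LYP/6-31G(d), 9.3 kcal/mol at ωB97X-D/def2-SVP, 10.2 kcal/mol at ωB97X-D/def2-TZVP and 10.1 kcal/mol at ωB97M-V/def2-TZVP.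

Three comparisons spell this out against the level of the geometries. To start with, in electronic energy in the gas phase, the change from B3LYP-D3(BJ)/def2-SVP to B3LYP/6-31G(d)//B3LYP-D3(BJ)/def2-SVP moves the barrier, counted from the minimum at the reactant end of the path, by 0.3 kcal/mol, which counts as about the same. Next, in electronic energy in the gas phase, the change from B3LYP-D3(BJ)/def2-SVP to ωB97X-D/def2-SVP//B3LYP-D3(BJ)/def2-SVP raises the barrier, counted from the minimum at the reactant end of the path, by 2.9 kcal/mol. And in electronic energy in the gas phase, the change from B3LYP-D3(BJ)/def2-SVP to ωB97X-D/def2-TZVP//B3LYP-D3(BJ)/def2-SVP raises the barrier, counted from the minimum at the reactant end of the path, by 3.8 kcal/mol.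

What does a continuum around the molecule do to the barrier? With the polar medium, going from the gas phase to a conductor-like polarizable continuum model of acetonitrile at B3LYP-D3(BJ)/def2-SVP, in electronic energy, moves the barrier, counted from the minimum at the reactant end of the path, by 0.5 kcal/mol, which counts as about the same, and going from the gas phase to the SMD (solvation model based on density) continuum model of acetonitrile at B3LYP-D3(BJ)/def2-SVP, in electronic energy, moves the barrier, counted from the minimum at the reactant end of the path, by 0.7 kcal/mol, which counts as about the same. With the aromatic medium, going from the gas phase to a conductor-like polarizable continuum model of toluene at B3LYP-D3(BJ)/def2-SVP, in electronic energy, moves the barrier, counted from the minimum at the reactant end of the path, by 0.3 kcal/mol, which counts as about the same, and going from the gas phase to the SMD (solvation model based on density) continuum model of toluene at B3LYP-D3(BJ)/def2-SVP, in electronic energy, moves the barrier, counted from the minimum at the reactant end of the path, by 0.4 kcal/mol, which counts as about the same.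

Where does the step lead? It has a reaction energy of -33.1 kcal/mol in electronic energy between the minima at the two ends of the path at ωB97M-V/def2-TZVP//B3LYP-D3(BJ)/def2-SVP in the gas phase. It also has a reaction energy of -32.8 kcal/mol in electronic energy between the minima at the two ends of the path at B3LYP-D3(BJ)/def2-SVP in the gas phase.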